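What could a forecaster see here, and what stayed hidden? Visible were the two structures and the list of bonds that change; hidden was every number of the calculation. The reaction as drawn is `[H]/N=[C:7](/C)[NH2:4].C[CH2:3][CH2:2][OH:6]>>[O:6]=[CH2:2].[H]/N=[C:7](/C)[CH2:3]C.[NH3:4]`. Partner A is `C[CH2:3][CH2:2][OH:6]`, which bears C2, C3, O6 and H6, and partner B is `[H]/N=[C:7](/C)[NH2:4]`, which bears N4 and C7. Reading the drawing atom by atom, C3-C7 forms and H6-N4 forms, while C2-C3 breaks, O6-H6 breaks and C7-N4 breaks. C2-O6 rises to a double bond in `[CH2:2]=[O:6]`. H6 ends on N4 in `[NH3:4]`, and C3 with its methyl group ends on C7 in `[H]/N=[C:7](/C)[CH2:3]C`. The reacting atoms form a ring of six atoms at the transition state: O6, H6, N4, C7, C3, C2.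

The forecaster reasoned that nothing in this step was activated. The forecaster judged that C2-C3 was an ordinary saturated bond, that C3 was a poor nucleophile and that C7 was only weakly electrophilic. It thought ammonia a poor leaving group that needed its proton from a weakly acidic hydroxyl. The forecaster concluded that gathering these unfavourable motions into one step would load all their costs onto a single barrier. It reasoned that C2-C3 should be stretched short of rupture at the transition state because C3 had to stay near C7 while the new bond developed. The transfer of H6 from O6 to N4 should be roughly midway. The forecaster pictured every bond roughly midway in its change, and it concluded that the transition state should be central.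

What has to be known to test this? A convention comes before anything else. Energies are given in electronic energy at ωB97M-V/def2-TZVP//B3LYP-D3(BJ)/def2-SVP in the gas phase, unless something else is named, and a barrier is counted from the separated molecules. How do the two ends of the reaction compare as relaxed molecules? Between them lies a 21.6 kcal/mol reaction energy in electronic energy between the separate, relaxed molecules of the two sides at ωB97M-V/def2-TZVP//B3LYP-D3(BJ)/def2-SVP in the gas phase. Which partner pays for reaching the saddle point, and what comes back from their contact? The 162.8 kcal/mol of electronic energy to distort partner A, the 25.7 kcal/mol of electronic energy to distort partner B and the electronic interaction energy of -102.3 kcal/mol between them add up to the barrier of 86.2 kcal/mol in electronic energy above the separated molecules at B3LYP-D3(BJ)/def2-SVP in the gas phase. The figure under test is a 95.8 kcal/mol barrier in electronic energy above the separated molecules at ωB97M-V/def2-TZVP//B3LYP-D3(BJ)/def2-SVP in the gas phase. The blind forecast of 72.0 kcal/mol for the barrier in electronic energy above the separated molecules at ωB97M-V/def2-TZVP//B3LYP-D3(BJ)/def2-SVP in the gas phase came out 23.8 kcal/mol too low.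

Next comes the carbon-carbon bond that breaks: how long is it at the saddle point? The path holds C2-C3 at 1.53 Å at the reactant end of the path and C2-C3 at 2.49 Å at the transition state. The forecast of 2.15 Å for C2-C3 came out 0.34 Å too short. What does the hydroxyl hydrogen do meanwhile? The optimised structure has O6-H6 at 0.97 Å at the reactant end of the path and O6-H6 at 1.56 Å at the transition state. The forecast of 1.25 Å for O6-H6 came out 0.31 Å too short. What of C3-C7, H6-N4 and C7-N4? The calculation places C3-C7 at 2.30 Å, H6-N4 at 1.07 Å and C7-N4 at 1.54 Å. For a yardstick, the ends of the path offer C3-C7 at 1.52 Å and H6-N4 at 1.02 Å at the product end of the path, and C7-N4 at 1.40 Å at the reactant end of the path.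

What common measure lets these bonds be set side by side? By bond order is meant the Wiberg bond order in the IAO basis, at B3LYP-D3(BJ)/def2-SVP. Around H6 the saddle point has an O6-H6 bond order of 0.17 at the transition state and an H6-N4 bond order of 0.72. The heavy-atom bonds that change come with a C2-C3 bond order of 0.22, a C3-C7 bond order of 0.36 and a C7-N4 bond order of 0.83. The oxygen end has a C2-O6 bond order of 1.68.

As a share of the whole way, what do these figures amount to? O6-H6 has covered 82% of the way to its product bond order, and H6-N4 has covered 77% of the way to its product bond order. C2-C3 has covered 78% of the way to its product bond order. C3-C7 has covered 36% of the way to its product bond order, and C7-N4 has covered 25% of the way to its product bond order. Against the guess that every bond would be roughly midway, O6-H6, H6-N4 and C2-C3 have gone further, while C3-C7 and C7-N4 have gone less far. Does the hydrogen move as one unit between its two neighbours? Along the path O6-H6 and H6-N4 change together. Is there any pause on the way? The path runs in one stage. Which changes lead along that path? Along the path C2-C3 changes before C7-N4, and along the path O6-H6 changes before C3-C7. Two last measures describe the whole saddle point. On average the several forming and breaking bonds stand at 60% of their change in bond order at the transition state. Its companion is a synchronicity of 0.76 at the transition state. The blind forecast that the transition state would be central holds: this is a central transition state.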